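`CC(C)/[CH:8]=[S+:7]/[O-:4].C[C:1](C1CC1)=[CH2:5]>>CC(C)[C@@H:8]1[S:7][O:4][CH2:5][C@@:1]1(C)C1CC1`

`CC(C)/[CH:8]=[S+:7]/[O-:4].C[C:1](c1ccoc1)=[CH2:5]>>CC(C)[C@@H:8]1[S:7][O:4][CH2:5][C@@:1]1(C)c1ccoc1`

One class holds both reactions shown: taken from left to right as drawn, either one is a 1,3-dipolar cycloaddition of a sulfine (a thiocarbonyl oxide) to an alkene.

One group separates the two drawings: the cyclopropyl member has a cyclopropyl group on C1, and the 3-furyl member has a 3-furyl group in that place. On the left-hand side of each reaction stand two molecules. One is the sulfine, with an isopropyl group on C8, a double bond from C8 to S7, a positive charge on S7 and a negative charge on O4. The other is an alkene: C5 is its plain methylene end, and C1 bears a methyl group and the changed group. On the right-hand side stands one molecule, a five-membered ring that runs C8, S7, O4, C5, C1 and carries no formal charges. Two bonds form in each reaction, C8-C1 and O4-C5. C8-S7 drops to a single bond. C1-C5 drops to a single bond. The changed group sits directly on C1, an atom whose bonds change, on both sides of the arrow. On the left, C1 is an alkene carbon; on the right, it is a ring carbon bonded to both C8 and C5.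

Two reaction energies within 1.0 kcal/mol of each other are too close to call; otherwise the more negative one is named as the lower; the four numbers rest on the structures optimised at B3LYP-D3(BJ)/def2-SVP, on which the harmonic frequencies are computed at the same level; only the kind of energy changes; level and medium stay B3LYP-D3(BJ)/def2-SVP and the gas phase; right-hand side less left-hand side, taken between the separate, relaxed molecules of the two sides: that is either member's reaction energy; free energy is meant at 298.15 K, with each molecule as an ideal gas at 1 atm; where two molecules become one, the free motion of two is traded for vibration in one, and the entropy so lost puts the reaction energy in free energy above the electronic one.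

The reaction energies in electronic energy are -40.1 kcal/mol (the cyclopropyl member) and -38.9 kcal/mol (the 3-furyl member); the cyclopropyl member's reaction energy is the lower of the two, by 1.2 kcal/mol.

In free energy the reaction energy of the cyclopropyl member is -20.2 kcal/mol and that of the 3-furyl member -19.5 kcal/mol; the two differ by 0.7 kcal/mol: too close to call.

On paper, the 3-furyl member's reaction forwards and the cyclopropyl member's backwards add up to an exchange, whose energy is the 3-furyl member's reaction energy less the cyclopropyl member's.

The cyclopropyl member's reaction energy shifts by +19.9 kcal/mol between electronic energy and free energy; the 3-furyl member's shifts by +19.4 kcal/mol: the difference goes from +1.2 kcal/mol to +0.7 kcal/mol, a change of 0.5 kcal/mol.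

The count for this class covers 480 pairs built from 376 reactions: a reaction energy shifts by 18.6 kcal/mol in the median, a difference by 0.5 kcal/mol (sizes only); eight in ten differences change by 1.0 kcal/mol at most; a lower member can be named in electronic energy in 374 pairs: in free energy the same member is lower in 337, the other in none, and the call is too close in 37; this pair is part of that count.

If a further pair from the class is to be judged, take the difference in free energy to be its value in electronic energy: within 1.0 kcal/mol of that value eight times out of ten; the ranking is kept in 337 of 374 ranked pairs; the 0.5 kcal/mol of a difference compares with 18.6 kcal/mol for a reaction energy on its own: at least double; whether the harmonic treatment is right in itself, these counts do not say.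

In this pair the difference changes by 0.5 kcal/mol, within the rule's 1.0 kcal/mol; the ranking that can be given in electronic energy, with the cyclopropyl member lower, is too close to call in free energy.

How often such an estimate holds was counted on some computed cases of the class; for further cases it may hold less often.

The def2-SVP basis is too small for the bonds of oxidised sulfur. With the geometries unchanged, a better level, ωB97M-V/def2-TZVP, gives electronic reaction energies of -32.1 kcal/mol for the cyclopropyl member and -31.6 kcal/mol for the 3-furyl member.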